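One bond has to be made and one broken in `CCCc1cc[c:2]([O:9][C:7](OC)=[S:4])cc1>>CCCc1cc[c:2]([S:4][C:7](OC)=[O:9])cc1`: C2-S4 forms and C2-O9 breaks. The step drawn here, read from left to right, is a 1,3 shift of an aryl group from oxygen to sulfur in O-aryl thiono compounds. C2 is the ring carbon para to the propyl group, and C7 carries the methoxy group on both sides of the arrow. As drawn, O9-C7 rises to a double bond and C7-S4 drops to a single bond. The atoms O9 and S4 thus exchange their roles at C7, while C2 passes from one to the other.

What does that passage cost, and in which terms is the cost to be stated? The barrier of one saddle point can be quoted as several different numbers, all correct. Unless the sentence names something else, read every energy as electronic energy at ωB97M-V/def2-TZVP on geometries from B3LYP-D3(BJ)/def2-SVP in the gas phase and every barrier as measured from the reactant at its lowest located minimum. The aryl group crosses from O9 to S4 over a barrier of 46.1 kcal/mol above the reactant at its lowest located minimum, in electronic energy at ωB97M-V/def2-TZVP//B3LYP-D3(BJ)/def2-SVP in the gas phase.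

How does this number compare when the same geometries are taken to other levels? For the saddle point of this step, the barrier in electronic energy above the reactant at its lowest located minimum in the gas phase, always with the saddle point and the minima on both sides as optimised at B3LYP-D3(BJ)/def2-SVP, comes to 44.4 kcal/mol at B3LYP-D3(BJ)/def2-SVP, 44.0 kcal/mol at B3LYP/6-31G(d), 48.6 kcal/mol at ωB97X-D/def2-SVP and 46.1 kcal/mol at ωB97M-V/def2-TZVP. How far do the other levels move the value from that of the level on which the geometries were optimised? For the first comparison, with B3LYP-D3(BJ)/def2-SVP as the reference, B3LYP/6-31G(d)//B3LYP-D3(BJ)/def2-SVP moves the barrier, counted from the reactant at its lowest located minimum, by no more than 0.4 kcal/mol, in electronic energy in the gas phase: the two values count as about the same. For the second, with B3LYP-D3(BJ)/def2-SVP as the reference, ωB97X-D/def2-SVP//B3LYP-D3(BJ)/def2-SVP gives a barrier, counted from the reactant at its lowest located minimum, that is 4.2 kcal/mol higher, in electronic energy in the gas phase.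

The surrounding medium is the last variation to examine. What happens to the barrier when a continuum takes the place of empty space? With the first of two solvents, at B3LYP-D3(BJ)/def2-SVP, in electronic energy, a conductor-like polarizable continuum model of acetonitrile in place of the gas phase moves the barrier, counted from the reactant at its lowest located minimum, by 0.4 kcal/mol: the two values count as about the same. Changing the model for that solvent, at B3LYP-D3(BJ)/def2-SVP, in electronic energy, the SMD (solvation model based on density) continuum model of acetonitrile in place of the gas phase moves the barrier, counted from the reactant at its lowest located minimum, by 0.3 kcal/mol: the two values count as about the same. Turning to the second solvent, at B3LYP-D3(BJ)/def2-SVP, in electronic energy, a conductor-like polarizable continuum model of toluene in place of the gas phase moves the barrier, counted from the reactant at its lowest located minimum, by 0.2 kcal/mol: the two values count as about the same. With its other model, at B3LYP-D3(BJ)/def2-SVP, in electronic energy, the SMD (solvation model based on density) continuum model of toluene in place of the gas phase moves the barrier, counted from the reactant at its lowest located minimum, by 0.3 kcal/mol: the two values count as about the same.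

Where does the step lead once the saddle point is passed? The aryl group now stands on S4, and O9 is bound to C7 alone. The step ends with a reaction energy of -16.8 kcal/mol between the minima at the two ends of the path, in electronic energy at B3LYP-D3(BJ)/def2-SVP in the gas phase. The step has a reaction energy of -18.9 kcal/mol between the minima at the two ends of the path, in electronic energy at ωB97M-V/def2-TZVP//B3LYP-D3(BJ)/def2-SVP in the gas phase.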